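What sits on the reacting atoms of `[Cl:9][C:4][Cl:2].CC(C)(c1cccc(C#N)c1)[C:3]#[CH:6]>>CC(C)(c1cccc(C#N)c1)[C:3]1=[CH:6][C@@:4]1([Cl:9])[Cl:2]`? C4 carries two chlorines, Cl2 and Cl9, and nothing else. C6 carries one hydrogen. C3 carries a quaternary carbon with two methyl groups and an aryl ring, and that ring bears a cyano group. Which bonds must change? C4-C6 and C4-C3 form. The step drawn here, read from left to right, is an addition of a singlet carbene to an alkyne (a cyclopropene forms).

What should such a pair of partners do? The forecaster reasoned that lone-pair donation from the chlorines would make the carbene less reactive than a bare one. It expected a real barrier for that reason. It judged that the cyano group would act through induction alone and would push the barrier up. The forecaster reasoned that two strong new bonds would replace one pi bond and that the carbene would leave its high-energy divalent state, so the step should run clearly downhill. It expected the three-membered ring, with two doubly bonded carbons forced into it, to temper that release.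

Those remain claims until numbers arrive, and a number needs a convention. Unless something else is named, an energy here is an electronic energy at ωB97M-V/def2-TZVP on geometries from B3LYP-D3(BJ)/def2-SVP in the gas phase, and a barrier is counted from the separated molecules. How high, then, is the saddle point? The calculation gives a barrier of 2.0 kcal/mol in electronic energy above the separated molecules at ωB97M-V/def2-TZVP//B3LYP-D3(BJ)/def2-SVP in the gas phase. On this climb, the blind forecast of 10.0 kcal/mol for the barrier in electronic energy above the separated molecules at ωB97M-V/def2-TZVP//B3LYP-D3(BJ)/def2-SVP in the gas phase lies 8.0 kcal/mol over the calculated value.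

Is that the barrier a sceptic should quote? It depends on the kind of energy, so each kind has to be asked for in turn. Adding the zero-point term yields a barrier of 2.6 kcal/mol in electronic energy with zero-point energy above the separated molecules at ωB97M-V/def2-TZVP//B3LYP-D3(BJ)/def2-SVP in the gas phase. Going from electronic energy to electronic energy with zero-point energy at B3LYP-D3(BJ)/def2-SVP in the gas phase moves the barrier, counted from the separated molecules, by 0.6 kcal/mol, which counts as about the same. Enthalpy comes next, with a barrier of 2.5 kcal/mol in enthalpy above the separated molecules at ωB97M-V/def2-TZVP//B3LYP-D3(BJ)/def2-SVP in the gas phase. What of free energy? Here the answer is a barrier of 14.6 kcal/mol in free energy (harmonic, 1 atm) above the separated molecules at ωB97M-V/def2-TZVP//B3LYP-D3(BJ)/def2-SVP in the gas phase. Going from electronic energy to free energy (harmonic, 1 atm) at B3LYP-D3(BJ)/def2-SVP in the gas phase raises the barrier, counted from the separated molecules, by 12.6 kcal/mol. Does the treatment of the low modes matter? That treatment brings a barrier of 15.6 kcal/mol in free energy (low modes after Grimme, 1 atm) above the separated molecules at ωB97M-V/def2-TZVP//B3LYP-D3(BJ)/def2-SVP in the gas phase.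

One choice remains open. The standard state of a free energy for dissolved molecules is the fixed reference concentration, a molar one in place of a pressure, at which every species is counted. The harmonic treatment then has a barrier of 12.7 kcal/mol in free energy (harmonic, 1 M) above the separated molecules at ωB97M-V/def2-TZVP//B3LYP-D3(BJ)/def2-SVP in the gas phase. The low-mode treatment has a barrier of 13.7 kcal/mol in free energy (low modes after Grimme, 1 M) above the separated molecules at ωB97M-V/def2-TZVP//B3LYP-D3(BJ)/def2-SVP in the gas phase.

Where does the step lead? The path closes with a reaction energy in electronic energy between the minima at the two ends of the path at ωB97M-V/def2-TZVP//B3LYP-D3(BJ)/def2-SVP in the gas phase that comes to -63.0 kcal/mol. The geometry method reports a reaction energy in electronic energy between the minima at the two ends of the path at B3LYP-D3(BJ)/def2-SVP in the gas phase that comes to -67.3 kcal/mol. The relaxed partners show a reaction energy in electronic energy between the separate, relaxed molecules of the two sides at ωB97M-V/def2-TZVP//B3LYP-D3(BJ)/def2-SVP in the gas phase that comes to -67.8 kcal/mol. The blind forecast of -42.0 kcal/mol for the reaction energy in electronic energy between the separate, relaxed molecules of the two sides at ωB97M-V/def2-TZVP//B3LYP-D3(BJ)/def2-SVP in the gas phase lies 25.8 kcal/mol over the calculated value.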